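Let us start with what is drawn, the sulfine `Brc1ccc(/[CH:1]=[S+:5]/[O-:7])cc1` and the alkyne `FC(F)(F)[C:2]#[CH:4]`. On the sulfine, C1 carries a hydrogen and the para-bromophenyl ring and is double-bonded to S5, which holds the formal positive charge and is joined to O7 with its formal negative charge. On the alkyne, C2 carries the trifluoromethyl group and C4 carries a hydrogen, with a triple bond between them.

The ends of the sulfine are C1 and O7, the ends of the alkyne are C2 and C4, and we can pair them in two ways. We name each way by the atom that ends up bonded to the carbon carrying the trifluoromethyl group. One is the substituted carbon at oxygen path: `Brc1ccc(/[CH:1]=[S+:5]/[O-:7])cc1.FC(F)(F)[C:2]#[CH:4]>>FC(F)(F)[C:2]1=[CH:4][C@@H:1](c2ccc(Br)cc2)[S:5][O:7]1`. Here C1-C4 forms and O7-C2 forms. The other is the substituted carbon at carbon path: `Brc1ccc(/[CH:1]=[S+:5]/[O-:7])cc1.FC(F)(F)[C:2]#[CH:4]>>FC(F)(F)[C:2]1=[CH:4][O:7][S:5][C@@H:1]1c1ccc(Br)cc1`. Here C1-C2 forms and O7-C4 forms. Each way gives a five-membered ring holding C1, S5, O7 and both alkyne carbons, and in each C1-S5 drops to a single bond and C2-C4 drops to a double bond.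

Before any calculation comes up, we hear out a forecaster who worked blind. The forecaster reasoned that C1 would be the softer and more nucleophilic end of the sulfine, but it was probably mistaken about the nucleophilic end, which in a sulfine is usually the oxygen. It reasoned that the aryl ring would help hold negative charge on C1. The forecaster judged that the best site for a nucleophile on the alkyne would be the terminal carbon C4. It thought that negative character would then sit on C2 beside the trifluoromethyl group. The forecaster argued that the other pairing would force the two substituted atoms C1 and C2 against each other. It thought that the hard oxygen O7 would pair well with the depleted carbon C2. The forecaster expected that the substituted carbon at oxygen path would have the lower barrier, and it guessed the size of the gap as well.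

The level is ωB97M-V/def2-TZVP//B3LYP-D3(BJ)/def2-SVP in the gas phase and the energies are given in electronic energy, unless something else is named; a barrier is counted from the separated molecules. On the two barriers, the blind forecast that the substituted carbon at oxygen path would have the lower barrier does not hold: the barrier in electronic energy above the separated molecules at ωB97M-V/def2-TZVP//B3LYP-D3(BJ)/def2-SVP in the gas phase on the substituted carbon at carbon path, 14.5 kcal/mol, is lower than that on the substituted carbon at oxygen path, 17.1 kcal/mol. The blind forecast of 3.0 kcal/mol for the gap by which the substituted carbon at oxygen path would lie below the other, both barriers taken in electronic energy above the separated molecules at ωB97M-V/def2-TZVP//B3LYP-D3(BJ)/def2-SVP in the gas phase, came out 5.6 kcal/mol too large.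

Now we leave the energies for a moment and draw the two saddle points, each with its ring of five reacting atoms. The optimised structures put on the dashed lines 2.25 Å for C1-C4 and 2.09 Å for O7-C2 at the transition state of the substituted carbon at oxygen path. The rival drawing carries 2.35 Å for C1-C2 and 2.02 Å for O7-C4 at the transition state of the substituted carbon at carbon path. In each drawing one dashed line starts from C1 and the other from O7.

What do we write under the two drawings? The substituted carbon at carbon path is favoured over the substituted carbon at oxygen path, of the paths computed. Putting the two heights next to each other, the barrier in electronic energy above the separated molecules at ωB97M-V/def2-TZVP//B3LYP-D3(BJ)/def2-SVP in the gas phase of the substituted carbon at oxygen path lies 2.6 kcal/mol above that of the substituted carbon at carbon path.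

Next comes the question of how far these bonds have come, and for that we need a yardstick: bond orders are Wiberg bond orders in the IAO basis, at B3LYP-D3(BJ)/def2-SVP. Where do the two saddle points sit along their paths? The transition state is early in both paths. Setting the drawings side by side, the two paths are about the same in the mean share of their change in bond order that the two forming bonds have made and the synchronicity, all at the transition state. On the rival drawing, O7-C4 and C1-C2 are about equally far along at the transition state of the substituted carbon at carbon path.

The next thing to write up is the far side of each saddle point, the two rings themselves. Those rings are `FC(F)(F)[C:2]1=[CH:4][C@@H:1](c2ccc(Br)cc2)[S:5][O:7]1` and `FC(F)(F)[C:2]1=[CH:4][O:7][S:5][C@@H:1]1c1ccc(Br)cc1`, with C2 bonded to O7 in the one and to C1 in the other. The reaction energy in electronic energy between the separate, relaxed molecules of the two sides at ωB97M-V/def2-TZVP//B3LYP-D3(BJ)/def2-SVP in the gas phase on the substituted carbon at oxygen path, -56.3 kcal/mol, is higher than that on the substituted carbon at carbon path, -59.5 kcal/mol.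

We close by writing one pair of barriers beneath the others. The barrier in electronic energy above the separated molecules at B3LYP-D3(BJ)/def2-SVP in the gas phase on the substituted carbon at oxygen path, 8.3 kcal/mol, is higher than that on the substituted carbon at carbon path, 4.4 kcal/mol.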